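How high is the barrier of this ring closure, and from where is that height counted?

Let us begin with the drawing: `COc1ccc(-c2ccc[c:4]([N:2]=[N+:6]=[N-:3])[n:5]2)cc1>>COc1ccc(-c2ccc[c:4]3[n:2][n:6][n:3][n:5]23)cc1`. The azide group, with atoms N2, N6 and N3, sits on C4 of the six-membered ring, and N2 is the atom bonded to C4. Ring nitrogen N5 is the direct neighbour of C4. On the other side of N5 stands the ring carbon that carries the methoxyphenyl group. The step drawn here, read from left to right, is an azide-tetrazole ring closure. The bond that forms is N5-N3, and the product has a five-membered ring fused to the six-membered ring.

What could one say before any calculation? The forecaster reasoned that the lone pair of N5 would attack N3. It reasoned that the azide would have to bend considerably to bring N3 within reach. The forecaster expected this bend and the loss of azide delocalization to set the barrier. The aryl group should slightly help the attack of N5 by weak donation through conjugation. The forecaster thought the aryl group would also twist out of plane and give up some conjugation. The forecaster concluded that this twist would partly cancel the help. For the overall energy, the closed form would gain a new sigma bond and a new ring. The forecaster reasoned that the closed form would also give up the delocalization of the free azide. The closed form was expected to end up somewhat below the azide.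

Now we need a convention for the count. What follows is electronic energy at ωB97M-V/def2-TZVP on geometries from B3LYP-D3(BJ)/def2-SVP in the gas phase wherever nothing else is named, with each barrier counted from the reactant at its lowest located minimum. Counted that way, the calculation gives a barrier of 19.6 kcal/mol in electronic energy above the reactant at its lowest located minimum at ωB97M-V/def2-TZVP//B3LYP-D3(BJ)/def2-SVP in the gas phase. The blind forecast of 22.0 kcal/mol for the barrier in electronic energy above the reactant at its lowest located minimum at ωB97M-V/def2-TZVP//B3LYP-D3(BJ)/def2-SVP in the gas phase came out 2.4 kcal/mol too high.

The path also offers a starting point of its own, the minimum at its reactant end. From there, the calculation finds a barrier of 19.6 kcal/mol in electronic energy above the minimum at the reactant end of the path at ωB97M-V/def2-TZVP//B3LYP-D3(BJ)/def2-SVP in the gas phase.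

Next comes the question of method. With the saddle point and the minima on both sides kept as optimised at B3LYP-D3(BJ)/def2-SVP, the barrier in electronic energy above the reactant at its lowest located minimum in the gas phase comes to 20.3 kcal/mol at B3LYP-D3(BJ)/def2-SVP, 20.6 kcal/mol at M06-2X/6-31G(d), 20.7 kcal/mol at PBE0-D3(BJ)/def2-SVP, 21.4 kcal/mol at ωB97X-D/def2-TZVP and 19.6 kcal/mol at ωB97M-V/def2-TZVP. Each of the other levels can also be set beside the one that produced the geometries. Going from B3LYP-D3(BJ)/def2-SVP to M06-2X/6-31G(d)//B3LYP-D3(BJ)/def2-SVP, in electronic energy in the gas phase, moves the barrier, counted from the reactant at its lowest located minimum, by 0.3 kcal/mol, which counts as about the same. Going from B3LYP-D3(BJ)/def2-SVP to PBE0-D3(BJ)/def2-SVP//B3LYP-D3(BJ)/def2-SVP, in electronic energy in the gas phase, moves the barrier, counted from the reactant at its lowest located minimum, by 0.4 kcal/mol, which counts as about the same. Going from B3LYP-D3(BJ)/def2-SVP to ωB97X-D/def2-TZVP//B3LYP-D3(BJ)/def2-SVP, in electronic energy in the gas phase, raises the barrier, counted from the reactant at its lowest located minimum, by 1.1 kcal/mol.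

Where does the step lead? The path has a reaction energy in electronic energy between the minima at the two ends of the path at B3LYP-D3(BJ)/def2-SVP in the gas phase that comes to 2.4 kcal/mol. It also has a reaction energy in electronic energy between the minima at the two ends of the path at ωB97M-V/def2-TZVP//B3LYP-D3(BJ)/def2-SVP in the gas phase that comes to -3.4 kcal/mol. The two sides show a reaction energy in electronic energy between the separate, relaxed molecules of the two sides at ωB97M-V/def2-TZVP//B3LYP-D3(BJ)/def2-SVP in the gas phase that comes to -3.4 kcal/mol. The blind forecast of -4.0 kcal/mol for the reaction energy in electronic energy between the separate, relaxed molecules of the two sides at ωB97M-V/def2-TZVP//B3LYP-D3(BJ)/def2-SVP in the gas phase came out 0.6 kcal/mol too low, which counts as a hit.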